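`N#Cc1cccc([C:4]#[N+:6][O-:1])c1.C1CC1[C:8]#[CH:9]`

I start with the groups. C4 carries an aryl ring with a cyano group meta to it. N6 stands next to C4, and O1 sits on N6. In the other partner, C8 carries a cyclopropyl group and C9 carries only hydrogen.

I write the step down: `N#Cc1cccc([C:4]#[N+:6][O-:1])c1.C1CC1[C:8]#[CH:9]>>N#Cc1cccc(-[c:4]2[n:6][o:1][cH:9][c:8]2C2CC2)c1`. Two bonds form, C4-C8 and O1-C9, and a ring of five atoms closes in the product.

As drawn, from left to right, this step is a 1,3-dipolar cycloaddition of a nitrile oxide to an alkyne.

Here is what one would expect from these structures. The forecaster reasoned that the cyano group should lower the frontier orbitals of the dipole and speed the step slightly. It reasoned that conjugation of the aryl ring with the dipole should raise the barrier a little. The forecaster judged that the cyclopropyl group at C8 should cost little. For the whole step, the forecaster reasoned that two pi bonds would be traded for two sigma bonds. It expected the new ring to add a further gain.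

Now I need an energy. Here the level is ωB97M-V/def2-TZVP//B3LYP-D3(BJ)/def2-SVP in the gas phase, energies are told in electronic energy and a barrier is measured from the separated molecules, save where something else is named.

I commit to one number for the climb. The calculation arrives at a 15.1 kcal/mol barrier above the separated molecules, in electronic energy at ωB97M-V/def2-TZVP//B3LYP-D3(BJ)/def2-SVP in the gas phase.

On the height of the climb, the blind forecast of 13.0 kcal/mol for the barrier in electronic energy above the separated molecules at ωB97M-V/def2-TZVP//B3LYP-D3(BJ)/def2-SVP in the gas phase turned out 2.1 kcal/mol too low.

Next question: where does the count start? The two partners can meet as a complex, and that gives a second zero. Counted from there, the calculation places a 21.6 kcal/mol barrier above the complex of the two partners, in electronic energy at ωB97M-V/def2-TZVP//B3LYP-D3(BJ)/def2-SVP in the gas phase.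

I check the gap between the zeros at the level of the geometry. Counted from the complex of the two partners the barrier in electronic energy at B3LYP-D3(BJ)/def2-SVP in the gas phase is 8.7 kcal/mol higher than counted from the separated molecules. One caution: in a basis of this size each partner borrows the other's basis functions once the two are close, which lowers the complex and the transition state by a few kcal/mol against the separated molecules (basis-set superposition).

Now I keep the geometries and swap the method. Side by side, the barrier in electronic energy above the separated molecules in the gas phase, always with the saddle point and the minima on both sides as optimised at B3LYP-D3(BJ)/def2-SVP, comes to 11.1 kcal/mol at B3LYP-D3(BJ)/def2-SVP, 9.0 kcal/mol at B3LYP-D3(BJ)/6-31G(d), 18.8 kcal/mol at M06-2X/def2-TZVP, 14.6 kcal/mol at ωB97X-D/def2-SVP and 15.1 kcal/mol at ωB97M-V/def2-TZVP.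

I take the shifts one at a time. With the same functional, in electronic energy in the gas phase, the change from B3LYP-D3(BJ)/def2-SVP to B3LYP-D3(BJ)/6-31G(d)//B3LYP-D3(BJ)/def2-SVP lowers the barrier, counted from the separated molecules, by 2.1 kcal/mol. Next, in electronic energy in the gas phase, the change from B3LYP-D3(BJ)/def2-SVP to ωB97X-D/def2-SVP//B3LYP-D3(BJ)/def2-SVP raises the barrier, counted from the separated molecules, by 3.5 kcal/mol. Then, in electronic energy in the gas phase, the change from B3LYP-D3(BJ)/def2-SVP to M06-2X/def2-TZVP//B3LYP-D3(BJ)/def2-SVP raises the barrier, counted from the separated molecules, by 7.7 kcal/mol.

Last, I ask where the step leads. The calculation reaches a reaction energy of -84.4 kcal/mol between the separate, relaxed molecules of the two sides, in electronic energy at ωB97M-V/def2-TZVP//B3LYP-D3(BJ)/def2-SVP in the gas phase.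

On the energy of the whole step, the blind forecast of -70.0 kcal/mol for the reaction energy in electronic energy between the separate, relaxed molecules of the two sides at ωB97M-V/def2-TZVP//B3LYP-D3(BJ)/def2-SVP in the gas phase turned out 14.4 kcal/mol too high.

The path ends with a reaction energy of -77.9 kcal/mol between the minima at the two ends of the path, in electronic energy at ωB97M-V/def2-TZVP//B3LYP-D3(BJ)/def2-SVP in the gas phase.

The geometry's level gives a reaction energy of -71.9 kcal/mol between the minima at the two ends of the path, in electronic energy at B3LYP-D3(BJ)/def2-SVP in the gas phase.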